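How high is the barrier of this step, when one saddle point can be quoted as several numbers?

Let us start with the drawing: `C/[C:5]([CH3:3])=[CH:9]/[CH:8]=[N:6]/CC#N>>C[C:5](=[CH2:3])/[CH:9]=[CH:8]\[NH:6]CC#N`. C3 is a methyl carbon on C5, and C5 carries a second methyl group and a double bond to C9. C9 is joined to C8, C8 has a double bond to N6, and N6 bears the cyanomethyl group. H3 moves from C3 to N6, so H3-N6 forms and H3-C3 breaks. In the drawn product, C3-C5 and C9-C8 are double bonds, while C5-C9 and C8-N6 are single bonds.

As drawn, from left to right, this step is a [1,5] sigmatropic shift of hydrogen from a methyl group, cis to the imine carbon and facing the lone pair of nitrogen, to the nitrogen of a 1-azadiene, giving a dienamine.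

Now for what one would expect from the structures alone. The forecaster reasoned that the main cost would be stretching a methyl carbon-hydrogen bond in a cyclic geometry, but it mistook that bond, which is allylic, for a strong unactivated one. It expected the lone pair of N6 to make the transfer easier than a carbon end would. The forecaster also thought the cyanomethyl group should weaken N6 slightly as an acceptor. For the two ends of the step, the forecaster assumed that the imine form would be favoured over the enamine form. It reasoned that the loss of alkene substitution would cost energy too. The forecaster expected the step to run uphill.

Time for the calculation. The level is ωB97M-V/def2-TZVP//B3LYP-D3(BJ)/def2-SVP in the gas phase, the energies are given in electronic energy and a barrier is counted from the reactant at its lowest located minimum, unless something else is named. Our starting point is a 30.3 kcal/mol barrier at ωB97M-V/def2-TZVP//B3LYP-D3(BJ)/def2-SVP in the gas phase, in electronic energy, above the reactant at its lowest located minimum. The blind forecast of 32.0 kcal/mol for the barrier in electronic energy above the reactant at its lowest located minimum at ωB97M-V/def2-TZVP//B3LYP-D3(BJ)/def2-SVP in the gas phase proved 1.7 kcal/mol too high, which counts as a hit.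

Keep that saddle point and change the kind of energy, one term at a time. With zero-point energy in the count, the step has a 27.6 kcal/mol barrier at ωB97M-V/def2-TZVP//B3LYP-D3(BJ)/def2-SVP in the gas phase, in electronic energy with zero-point energy, above the reactant at its lowest located minimum. For enthalpy we have a 26.8 kcal/mol barrier at ωB97M-V/def2-TZVP//B3LYP-D3(BJ)/def2-SVP in the gas phase, in enthalpy, above the reactant at its lowest located minimum. Harmonic free energy brings a 28.7 kcal/mol barrier at ωB97M-V/def2-TZVP//B3LYP-D3(BJ)/def2-SVP in the gas phase, in free energy (harmonic, 1 atm), above the reactant at its lowest located minimum. The other standard state brings a 28.7 kcal/mol barrier at ωB97M-V/def2-TZVP//B3LYP-D3(BJ)/def2-SVP in the gas phase, in free energy (harmonic, 1 M), above the reactant at its lowest located minimum.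

The soft vibrations can be handled another way. The treatment of low modes after Grimme gives each vibration an entropy between that of a harmonic oscillator and that of a free rotor, closer to the rotor the softer the vibration, while zero-point energy and enthalpy stay harmonic. That treatment yields a 28.5 kcal/mol barrier at ωB97M-V/def2-TZVP//B3LYP-D3(BJ)/def2-SVP in the gas phase, in free energy (low modes after Grimme, 1 atm), above the reactant at its lowest located minimum. With the change of standard state, the value to quote is a 28.5 kcal/mol barrier at ωB97M-V/def2-TZVP//B3LYP-D3(BJ)/def2-SVP in the gas phase, in free energy (low modes after Grimme, 1 M), above the reactant at its lowest located minimum.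

Next, hold the structures still and change the method. One set of structures, the saddle point and the minima on both sides as optimised at B3LYP-D3(BJ)/def2-SVP, gives a barrier in electronic energy above the reactant at its lowest located minimum in the gas phase of 26.8 kcal/mol at B3LYP-D3(BJ)/def2-SVP, 31.1 kcal/mol at B3LYP/6-31G(d), 26.2 kcal/mol at PBE0-D3(BJ)/def2-TZVP, 29.8 kcal/mol at ωB97X-D/def2-TZVP and 30.3 kcal/mol at ωB97M-V/def2-TZVP. Each of the other levels can then be compared with the one that made the geometries. Set against B3LYP-D3(BJ)/def2-SVP, B3LYP/6-31G(d)//B3LYP-D3(BJ)/def2-SVP raises the barrier, counted from the reactant at its lowest located minimum, by 4.3 kcal/mol; both barriers are in electronic energy in the gas phase. Set against B3LYP-D3(BJ)/def2-SVP, PBE0-D3(BJ)/def2-TZVP//B3LYP-D3(BJ)/def2-SVP moves the barrier, counted from the reactant at its lowest located minimum, by 0.6 kcal/mol: the two values count as about the same; both barriers are in electronic energy in the gas phase. Set against B3LYP-D3(BJ)/def2-SVP, ωB97X-D/def2-TZVP//B3LYP-D3(BJ)/def2-SVP raises the barrier, counted from the reactant at its lowest located minimum, by 3.0 kcal/mol; both barriers are in electronic energy in the gas phase.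

That leaves the place where the step leads. The step ends with a reaction energy of 4.4 kcal/mol at ωB97M-V/def2-TZVP//B3LYP-D3(BJ)/def2-SVP in the gas phase, in electronic energy, between the reactant and the product, each at its lowest located minimum. The path carries a reaction energy of 4.4 kcal/mol at ωB97M-V/def2-TZVP//B3LYP-D3(BJ)/def2-SVP in the gas phase, in electronic energy, between the minima at the two ends of the path. The same path shows a reaction energy of 4.4 kcal/mol at B3LYP-D3(BJ)/def2-SVP in the gas phase, in electronic energy, between the minima at the two ends of the path. The blind forecast of 3.0 kcal/mol for the reaction energy in electronic energy between the reactant and the product, each at its lowest located minimum at ωB97M-V/def2-TZVP//B3LYP-D3(BJ)/def2-SVP in the gas phase proved 1.4 kcal/mol too low, which counts as a hit.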